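In `C[C@@:3]1(N2CCCC2)[CH:2]=[CH:5][CH2:1]1>>C/[C:3](N1CCCC1)=[CH:2]\[CH:5]=[CH2:1]`, C3-C1 breaks, C3-C2 rises to a double bond and C5-C1 rises to a double bond, while C2-C5 drops to a single bond. As drawn, from left to right, this step is an electrocyclic ring opening of a cyclobutene. The reactant has a four-membered ring of C3, C2, C5 and C1, linked in that order, with C1 bonded back to C3. Its one ring double bond is C2-C5. C3 is a quaternary carbon: besides its ring neighbours C2 and C1, it bears a methyl group and the nitrogen of a pyrrolidine ring, a saturated five-membered ring of four methylene carbons and that nitrogen. These four different substituents make C3 a stereocentre, drawn with one configuration. C1 is a ring methylene carbon with two hydrogens, and C2 and C5 each carry one hydrogen. The molecule is neutral, with nine carbons and one nitrogen, and the product has the same atoms, with every hydrogen on the carbon that held it. The product is an open chain with the double bonds C3-C2 and C5-C1 joined through the single bond C2-C5. C1 is now a terminal methylene end, and C3 is a trigonal carbon that keeps its methyl group and the pyrrolidine nitrogen, so the stereocentre is gone. On the new C3-C2 double bond the methyl group stands cis to C5 and the nitrogen trans to it. The pyrrolidine ring and the methyl group take part in none of the bond changes. Electronic energies in the gas phase, barriers from the reactant at its lowest located minimum; both levels on geometries from B3LYP-D3(BJ)/def2-SVP. This step's barrier reads 20.4 kcal/mol at B3LYP-D3(BJ)/def2-SVP and 19.3 kcal/mol at B3LYP-D3(BJ)/def2-TZVP, a move by -1.1 kcal/mol. That move has a median of -2.1 kcal/mol in its class (208 steps computed alike) and runs from -2.4 kcal/mol to -1.6 kcal/mol in eight of ten: this step lies over the upper end of that span. For a next step of this class computed alike: add the class's median to the barrier at B3LYP-D3(BJ)/def2-SVP and allow for 0.5 kcal/mol: so near the sum came to the barrier at B3LYP-D3(BJ)/def2-TZVP in eight of ten or more of these steps. Held against this step: the sum, 18.3 kcal/mol, lies 1.0 kcal/mol from the barrier at B3LYP-D3(BJ)/def2-TZVP, 19.3 kcal/mol: outside the allowance.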